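`C=C[C:3]#[N+:2][O-:8].CC[C:4](C)=[S:6]`

Let me begin with the ring. Five atoms carry all the change: C3, N2, O8, C4 and S6. I write the step down as drawn: `C=C[C:3]#[N+:2][O-:8].CC[C:4](C)=[S:6]>>C=C[C:3]1=[N:2][O:8][C@:4](C)(CC)[S:6]1`. The step drawn here, read from left to right, is a 1,3-dipolar cycloaddition of a nitrile oxide to a thiocarbonyl group. Partner A is `C=C[C:3]#[N+:2][O-:8]`, which bears N2, C3 and O8, and partner B is `CC[C:4](C)=[S:6]`, which bears C4 and S6.

Now I read the bonds off the drawing. C3-S6 forms. O8-C4 forms. Those are the two new bonds, and they close the ring. S6-C4 drops to a single bond. C3-N2 is drawn triple on the left and double on the right. Next, the neighbours. C3 carries a vinyl group. C4 carries a methyl group and an ethyl group. That settles the inventory, and I move on to the open questions.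

How long are the new bonds at the saddle point? The optimised structure has lengths of 2.49 Å for C3-S6 and 2.32 Å for O8-C4 at the transition state. I compare that with the finished ring, which has C3-S6 at 1.78 Å at the product end of the path and O8-C4 at 1.44 Å.

How far has each bond come? For that I need a measure. The charges are IAO charges and the bond orders are of Wiberg's kind, in the IAO basis, at B3LYP-D3(BJ)/def2-SVP. The forming bonds show a bond order of 0.26 for C3-S6 at the transition state and a bond order of 0.21 for O8-C4. The three other ring bonds show a bond order of 2.11 for C3-N2, a bond order of 1.59 for S6-C4 and a bond order of 1.40 for N2-O8. Now I turn the forming bonds into progress. C3-S6 stands at 25% of its change in bond order, and O8-C4 stands at 22% of its change in bond order. The two forming bonds have made 24% of their change in bond order on average. The structure has a synchronicity of 0.95 at the transition state.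

Where between the two ends does this point lie? The saddle point is early. Does anything sit on the path between the ends? The path has a single stage. What motion carries the system across? The saddle point has a single imaginary frequency of 302i cm-1, and C3-S6 makes up 55% of the stretching of the two forming bonds in the imaginary mode.

I turn to energies now. The level is ωB97M-V/def2-TZVP//B3LYP-D3(BJ)/def2-SVP in the gas phase and the energies are given in electronic energy, unless something else is named; a barrier is counted from the complex of the two partners.

Which partner gives electrons? I start with the frontier orbitals. The gap from the HOMO of partner A to the LUMO of partner B at B3LYP-D3(BJ)/def2-SVP, 4.9 eV, is larger than the gap from the HOMO of partner B to the LUMO of partner A at B3LYP-D3(BJ)/def2-SVP, 4.2 eV. Then I check the charges on the two partners, which come to a net charge of 0.02 e on partner A at the transition state and a net charge of -0.02 e on partner B at the transition state.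

How high is the climb? The calculation gives a 9.6 kcal/mol barrier in electronic energy above the complex of the two partners at ωB97M-V/def2-TZVP//B3LYP-D3(BJ)/def2-SVP in the gas phase.

And where does the step end? The ring closes with a reaction energy in electronic energy between the minima at the two ends of the path at ωB97M-V/def2-TZVP//B3LYP-D3(BJ)/def2-SVP in the gas phase that comes to -42.9 kcal/mol.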